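What did the forecaster have in hand, and what was missing? It had the drawn structures, the bonds that change, and the question. It had no energy, no length and no bond order. The reactant is `CCC(=O)C=[N+]=[N-]`, with labels `C[CH2:8][C:2](=O)[CH:7]=[N+:5]=[N-:6]`. Its products are `C[CH2:8][CH:7]=[C:2]=O` and `[N:5]#[N:6]`. Read off the drawing, C7-N5 breaks, C8-C2 breaks, and C8-C7 forms, so the ethyl group moves from the carbonyl carbon to the carbon that carried the diazo group.

The forecaster reasoned that an alkyl group should be a less willing migrator than hydrogen. It therefore expected the loss of nitrogen to shape the saddle point, and it expected the shift of the ethyl group to trail that loss. The old bond of the migrating carbon should then be stretched only slightly beyond a normal single bond, and the new contact should still be long. The forecaster concluded that the saddle point would look like the reactant, and it guessed an early transition state. For the barrier, the forecaster argued that the conjugation of the diazo carbon with the carbonyl group would have to be given up. It thought that the release of nitrogen and the stability of the ketene would keep the cost below that of a plain homolysis.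

What has to be known to begin with? The geometry at the saddle point, bond by bond. The leaving group is one place to start: the optimised path has C7-N5 measuring 1.31 Å at the reactant end of the path, and then C7-N5 measuring 2.18 Å at the transition state. How long is the new carbon-carbon contact? The saddle point shows C8-C7 measuring 2.23 Å. On this distance, the forecast of 2.15 Å for C8-C7 is 0.08 Å shorter than the calculated value and counts as a hit. And the bond that the ethyl group must give up? It starts as C8-C2 measuring 1.52 Å at the reactant end of the path, and the computed saddle point has C8-C2 measuring 1.60 Å at the transition state. The forecast of 1.62 Å for C8-C2 is 0.02 Å longer than the calculated value and counts as a hit.

Lengths alone do not say how far each bond has travelled. For that a measure is needed: charges are IAO charges and bond orders are Wiberg bond orders in the IAO basis, at B3LYP-D3(BJ)/def2-SVP. By this measure, C7-N5 stands at 84% of its change in bond order at the transition state. For the two bonds of the migrating carbon, C8-C7 stands at 17% of its change in bond order, and C8-C2 stands at 18% of its change in bond order. Along the whole course, along the path C8-C7 lags behind C7-N5, and along the path C7-N5 changes before C8-C2. Is there a stop on the way? The path runs in one stage. Over all three bonds, on average the three forming and breaking bonds stand at 40% of their change in bond order at the transition state. Where does that place the saddle point? The blind forecast that the transition state would be early holds: the saddle point is early.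

Does charge move as nitrogen leaves? On the nitrogen bound to carbon the calculation finds N5 with a charge of 0.26 e at the reactant end of the path and N5 with a charge of 0.05 e at the transition state.

The energies remain, and they need a convention: barriers are counted from the reactant at its lowest located minimum; unless something else is named they are given in free energy (low modes after Grimme, 1 M), in the gas phase, at ωB97M-V/def2-TZVP//B3LYP-D3(BJ)/def2-SVP. What does the step release? The two sides are separated by a -42.6 kcal/mol reaction energy in free energy (low modes after Grimme, 1 M) between the separate, relaxed molecules of the two sides at ωB97M-V/def2-TZVP//B3LYP-D3(BJ)/def2-SVP in the gas phase. Does the medium matter for the climb? As one test, going from the gas phase to the SMD (solvation model based on density) continuum model of acetonitrile at B3LYP-D3(BJ)/def2-SVP, in electronic energy, moves the barrier, counted from the reactant at its lowest located minimum, by 0.0 kcal/mol, which counts as about the same. How high is the climb, and how does the answer depend on the functional? One functional gives a barrier of 33.9 kcal/mol in free energy (low modes after Grimme, 1 M) above the reactant at its lowest located minimum at M06-2X/def2-TZVP//B3LYP-D3(BJ)/def2-SVP in the gas phase. The reference calculation has a barrier of 29.7 kcal/mol in free energy (low modes after Grimme, 1 M) above the reactant at its lowest located minimum at ωB97M-V/def2-TZVP//B3LYP-D3(BJ)/def2-SVP in the gas phase. Against that number, the blind forecast of 27.0 kcal/mol for the barrier in free energy (low modes after Grimme, 1 M) above the reactant at its lowest located minimum at ωB97M-V/def2-TZVP//B3LYP-D3(BJ)/def2-SVP in the gas phase lies 2.7 kcal/mol under the calculated value.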